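Where between its two ends does the saddle point of this step lie? Start from the reaction as drawn: `CC[C:1](CC)=[N+:6](C)[BH-:7](C)C>>CC[CH:1](CC)[N:6](C)[B:7](C)C`. As drawn, from left to right, this step is a hydride shift from boron to carbon in the Lewis adduct of a borane and an imine. The step starts from the Lewis adduct of the borane and the imine, and the B-N bond stays; the saddle point and the path are computed here for that adduct alone, in the gas phase.

Read the left side with me. C1 carries two ethyl groups and stands in a double bond to N6, which has a formal plus charge and a methyl group. N6 is joined to B7, which has a formal minus charge, two methyl groups and H7. Now the right side. The former H7 sits on C1, and C1-N6 drops to a single bond. So which bonds must change? H7-C1 forms and B7-H7 breaks. Keep three questions in mind: how long are these two bonds at the saddle point, how far has each come, and what charge does H7 carry on the way?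

Go to the saddle point now. How long are the two bonds there? The optimised structure has lengths of 1.90 Å for H7-C1 and 1.27 Å for B7-H7 at the transition state. Set beside these a B7-H7 distance of 1.22 Å at the reactant end of the path and an H7-C1 distance of 1.10 Å at the product end of the path. What motion carries you across? The structure has a single imaginary frequency of 277i cm-1, and of the stretching of the two forming and breaking bonds in the imaginary mode, H7-C1 makes up 97%.

By bond order is meant the Wiberg bond order in the IAO basis, by charge the IAO charge, at B3LYP-D3(BJ)/def2-SVP. With that settled, how far has each bond come? H7-C1 has covered 12% of the way to its product bond order at the transition state. B7-H7 has covered 19% of the way to its product bond order. On average the two forming and breaking bonds stand at 16% of their change in bond order. And the two bonds at N6? At the same point you find a bond order of 1.39 for C1-N6 and a bond order of 0.64 for B7-N6. What about the charge on the moving hydrogen? You start with H7 with a charge of -0.06 e at the reactant end of the path and arrive at H7 with a charge of -0.02 e at the transition state.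

Where does the saddle point lie, then? The saddle point is early, and along the path the bonds change in one stage.

How high is the climb to that point? The setting, unless another is named: electronic energy, ωB97M-V/def2-TZVP//B3LYP-D3(BJ)/def2-SVP, the gas phase, with a barrier measured from the minimum at the reactant end of the path. For this step the calculation gives a 23.9 kcal/mol barrier above the minimum at the reactant end of the path, in electronic energy at ωB97M-V/def2-TZVP//B3LYP-D3(BJ)/def2-SVP in the gas phase. And where does the step end? It ends with a reaction energy of -29.0 kcal/mol between the minima at the two ends of the path, in electronic energy at ωB97M-V/def2-TZVP//B3LYP-D3(BJ)/def2-SVP in the gas phase.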